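What barrier, what lengths of the forming bonds and what position along the path belong to the transition state of the step `Clc1cccc(/[CH:4]=[S+:8]/[O-:1])c1.FC(F)(F)[C:2]#[CH:3]>>FC(F)(F)[C:2]1=[CH:3][O:1][S:8][C@@H:4]1c1cccc(Cl)c1`?

The forecaster reasoned that the trifluoromethyl group would pull electron density out of the alkyne and lower its empty orbital, so that the sulfine would supply the electrons. The step drawn here, read from left to right, is a 1,3-dipolar cycloaddition of a sulfine (a thiocarbonyl oxide) to an alkyne. Partner A is `[O-:1]/[S+:8]=[CH:4]/c1cccc(Cl)c1`, which bears O1, C4 and S8, and partner B is `[CH:3]#[C:2]C(F)(F)F`, which bears C2 and C3.

The drawings give the following connections. In the sulfine, S8 stands between O1 and C4, with the formal positive charge on S8 and the formal negative charge on O1. C4 carries a hydrogen and an aryl ring with a meta chlorine. In the alkyne, C3 is the terminal carbon with its hydrogen, and C2 bears the trifluoromethyl group. Two bonds form, C4-C2 and O1-C3, and C4-S8 drops to a single bond. The product as drawn is a five-membered ring with a double bond between its two former alkyne carbons, and its C4 is a stereocentre.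

The forecaster pictured the sulfine as a dipole with C4 and O1 as its two ends and S8 in the middle. It reasoned that a soft, polarizable sulfine meeting an electron-poor alkyne should make the encounter reasonably easy. The forecaster argued, mistakenly, that an alkyne would lose more conjugation energy than an alkene and would give a less exothermic ring (cycloadditions to alkynes are in fact generally the more exothermic), and that these supposed costs should push the barrier back up. The forecaster concluded that these two pulls should together fix a value for the barrier.

The forecaster reasoned that the group on C2 would leave the far alkyne carbon C3 as the most electrophilic site. It expected the hard nucleophilic end O1 to reach for C3. It thought that C4 and C2 would be electronically less well matched. The forecaster concluded that O1-C3 should be the shorter of the two forming bonds at the transition state, with C4-C2 still fairly long. The forecaster inferred from the expected barrier and reaction energy that the transition state should sit neither early nor late but central along the path.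

The calculation now takes over, beginning with the energies. The level is ωB97M-V/def2-TZVP//B3LYP-D3(BJ)/def2-SVP in the gas phase and the energies are given in electronic energy, unless something else is named; a barrier is counted from the separated molecules. The optimised saddle point carries a single imaginary frequency of 411i cm-1, and the path runs in one stage. For the frontier orbitals of the two separate molecules, the gap from the HOMO of partner A to the LUMO of partner B at B3LYP-D3(BJ)/def2-SVP, 6.1 eV, and the gap from the HOMO of partner B to the LUMO of partner A at B3LYP-D3(BJ)/def2-SVP, 6.0 eV, are about the same. Taking the energy apart at the geometry of the saddle point, the 8.7 kcal/mol of electronic energy to distort partner A, the 10.2 kcal/mol of electronic energy to distort partner B and the electronic interaction energy of -14.4 kcal/mol between them add up to the barrier of 4.5 kcal/mol in electronic energy above the separated molecules at B3LYP-D3(BJ)/def2-SVP in the gas phase. The barrier that the question asks for comes out as a 14.6 kcal/mol barrier in electronic energy above the separated molecules at ωB97M-V/def2-TZVP//B3LYP-D3(BJ)/def2-SVP in the gas phase. The blind forecast of 16.0 kcal/mol for the barrier in electronic energy above the separated molecules at ωB97M-V/def2-TZVP//B3LYP-D3(BJ)/def2-SVP in the gas phase was 1.4 kcal/mol too high, which counts as a hit. For the whole step, from the two starting molecules to the ring, the calculation has a -59.7 kcal/mol reaction energy in electronic energy between the separate, relaxed molecules of the two sides at ωB97M-V/def2-TZVP//B3LYP-D3(BJ)/def2-SVP in the gas phase.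

The geometry comes next. The optimised structure has C4-C2 at 2.34 Å at the transition state. The forecast of 2.30 Å for C4-C2 was 0.04 Å too short, which counts as a hit. The other forming bond appears as O1-C3 at 2.02 Å. The forecast of 2.05 Å for O1-C3 was 0.03 Å too long, which counts as a hit. In the finished ring the path arrives at C4-C2 at 1.52 Å at the product end of the path and O1-C3 at 1.34 Å. Turning to the motion across the saddle point, C4-C2 makes up 41% of the stretching of the two forming bonds in the imaginary mode, and O1-C3 makes up 59% of the stretching of the two forming bonds in the imaginary mode.

What remains is the electronic state of the reacting atoms and the position on the path. By bond order is meant the Wiberg bond order in the IAO basis, by charge the IAO charge, at B3LYP-D3(BJ)/def2-SVP. Between the two molecules, partner A has given up 0.06 e of charge at the transition state, and partner B has taken up 0.06 e of charge at the transition state. The two forming bonds stand at a bond order of 0.27 for C4-C2 at the transition state and a bond order of 0.35 for O1-C3. Among the bonds already present in the reactants, the saddle point has a bond order of 1.33 for C4-S8, a bond order of 2.47 for C2-C3 and a bond order of 1.14 for O1-S8. Counted against the whole path, C4-C2 has made 26% of its change in bond order, and O1-C3 has made 30% of its change in bond order. The pair of new bonds also has a synchronicity of 0.94 at the transition state. The two forming bonds have made 28% of their change in bond order on average at the transition state. As to where the transition state sits on the path, the blind forecast that the transition state would be central does not hold: the transition state is early.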